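`CC(C)C[C:1](=[O:8])[SiH3:4]`

A: Start at C1, which carries three partners as drawn: an isobutyl group, O8 by a double bond, and Si4 by a single bond. Si4 bears three hydrogens and nothing else besides C1.

B: So silicon sits directly on the carbonyl carbon. What is the step?

A: The step as drawn is `CC(C)C[C:1](=[O:8])[SiH3:4]>>CC(C)C[C:1][O:8][SiH3:4]`. The step drawn here, read from left to right, is a 1,2-shift of silicon from carbon to oxygen in an acylsilane. Si4-O8 forms, Si4-C1 breaks, and C1-O8 drops to a single bond. C1 is left holding only the isobutyl group and O8.

B: What would one expect from those structures, with no numbers in hand?

A: The forecaster reasoned that electropositive silicon would prefer oxygen. It pictured the silyl group pulled toward O8 through a bridged arrangement.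

B: And which bond should move ahead?

A: Si4-O8 should develop ahead of the cleavage of Si4-C1. Silicon would lean onto oxygen while Si4-C1 would stay largely intact.

B: What of the energy and the shape of the path?

A: The forecaster argued that a carbene product would make the step strongly uphill. It concluded that such a step should have a late transition state. The forecaster judged that the barrier should exceed the energy of the step by a modest margin. The path should pass a single transition state with no intermediate, so it should run in one stage.

B: Now the calculation. On what terms?

A: The level is B3LYP-D3(BJ)/def2-SVP in the gas phase and the energies are given in electronic energy, unless something else is named; a barrier is counted from the minimum at the reactant end of the path. By bond order is meant the Wiberg bond order in the IAO basis, by charge the IAO charge.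

B: Where does the transition state lie?

A: The transition state lies at 46% of the stretch of the path in which the bonds change.

B: What do Si4-O8 and Si4-C1 look like there?

A: At 46% of the stretch of the path in which the bonds change the electronic energy at B3LYP-D3(BJ)/def2-SVP in the gas phase is 36.6 kcal/mol above the minimum at the reactant end of the path, with Si4-O8 at 1.81 Å (bond order 0.48), Si4-C1 at 2.08 Å (0.45).

B: And how far have the bond changes come by then?

A: The blind forecast that the transition state would be late holds: judged by how far the bond changes have come at the transition state, 61% on average (under 40% early, over 60% late), the transition state is late; the per cent of the stretch says where it lies on the way, which is another measure.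

B: Do the bonds change together or one after the other?

A: Si4-O8 is half changed at 31% of the stretch of the path in which the bonds change, and Si4-C1 is half changed at 42% of that stretch. The blind forecast that Si4-O8 would change before Si4-C1 along the path has the numbers leaning in its favour: they put Si4-O8 ahead, though not by enough on every measure for a firm call.

B: How many stages does the path have?

A: The forecast that the path would run in one stage holds: the path runs in one stage.

B: Where do Si4-O8 and Si4-C1 stand at the close of that stretch?

A: At 100% of the stretch of the path in which the bonds change the electronic energy at B3LYP-D3(BJ)/def2-SVP in the gas phase is 34.7 kcal/mol above the minimum at the reactant end of the path, with Si4-O8 at 1.74 Å (bond order 0.65), Si4-C1 at 2.42 Å (0.14). Between the two ends, the calculation has a 34.3 kcal/mol reaction energy in electronic energy between the minima at the two ends of the path at B3LYP-D3(BJ)/def2-SVP in the gas phase.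

B: How high is the climb?

A: The second functional gives a 29.5 kcal/mol barrier in electronic energy above the minimum at the reactant end of the path at ωB97M-V/def2-TZVP//B3LYP-D3(BJ)/def2-SVP in the gas phase. Beside it stands a 36.6 kcal/mol barrier in electronic energy above the minimum at the reactant end of the path at B3LYP-D3(BJ)/def2-SVP in the gas phase. The blind forecast of 32.0 kcal/mol for the barrier in electronic energy above the minimum at the reactant end of the path at B3LYP-D3(BJ)/def2-SVP in the gas phase lies 4.6 kcal/mol under the calculated value.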